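The bromo member: `C[C:3](C)=[CH:2]Br.C[C:5](=[O:7])[O:4][OH:8]>>C[C:3]1(C)[C@@H:2](Br)[O:8]1.C[C:5]([OH:7])=[O:4]`. The 1,3-dioxolan-2-yl member: `C[C:3](C)=[CH:2]C1OCCO1.C[C:5](=[O:7])[O:4][OH:8]>>C[C:3]1(C)[C@@H:2](C2OCCO2)[O:8]1.C[C:5]([OH:7])=[O:4]`. Taken from left to right as drawn, the one reaction is an epoxidation of an alkene by a peracid (the Prilezhaev reaction) and so is the other.

Common to both: the peracid on the left-hand side, acetic acid on the right-hand side, and the same labels on the reacting atoms. Left-hand side, then: the peracid, with its chain C5-O4-O8-H8 and O7 double-bonded to C5, plus an alkene with a double bond between C3 and C2, where C3 carries two methyl groups. Right-hand side: acetic acid, plus an epoxide with ring atoms C3, C2 and O8. Three bonds are new on the right: C3-O8 and C2-O8, which close the ring, and H8-O7. Two are gone: O8-H8 and O8-O4. C3-C2 drops to a single bond, C5-O7 drops to a single bond, and O4-C5 rises to a double bond. The one group that changes is the substituent on C2: a bromine atom in the bromo member; in the 1,3-dioxolan-2-yl member, a five-membered ring joined through the carbon between its two oxygens. C2 is itself an atom whose bonds change. On both sides, then, the group sits directly on a reacting atom: on an alkene carbon at the left, on an epoxide ring carbon at the right.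

What is compared throughout is the electronic reaction energy in the gas phase; lower means more negative or less positive, and a lower member is named only where the two differ by more than 1.0 kcal/mol; the four numbers rest on the structures optimised at B3LYP-D3(BJ)/def2-SVP; one definition serves both members: right-hand side less left-hand side, taken between the separate, relaxed molecules of the two sides. At B3LYP-D3(BJ)/def2-SVP the reaction energy of the bromo member is -50.3 kcal/mol and that of the 1,3-dioxolan-2-yl member -52.4 kcal/mol; the two differ by 2.1 kcal/mol, with the 1,3-dioxolan-2-yl member the lower. The bromo member's reaction energy at B3LYP-D3(BJ)/def2-TZVP amounts to -47.7 kcal/mol, the 1,3-dioxolan-2-yl member's to -47.6 kcal/mol; the two differ by 0.1 kcal/mol: too close to call. Subtracting the bromo member's reaction energy from the 1,3-dioxolan-2-yl member's gives the energy of a formal exchange: the 1,3-dioxolan-2-yl member's reaction forwards, the bromo member's backwards. Between B3LYP-D3(BJ)/def2-SVP and B3LYP-D3(BJ)/def2-TZVP the shifts in reaction energy are +2.6 kcal/mol for the bromo member, +4.8 kcal/mol for the 1,3-dioxolan-2-yl member; that takes the difference from -2.1 kcal/mol to +0.1 kcal/mol: a change of 2.2 kcal/mol. For this class the count runs over 570 pairs, which draw on 412 reactions: by size, reaction energies shift by 2.9 kcal/mol in the median and differences change by 0.2 kcal/mol; eight in ten differences change by no more than 0.5 kcal/mol; a lower member can be named at B3LYP-D3(BJ)/def2-SVP in 314 pairs: at B3LYP-D3(BJ)/def2-TZVP the same member is lower in 302, the other in none, and the call is too close in 12; that count includes this pair. Looking ahead to the next pair of this class, the difference at B3LYP-D3(BJ)/def2-TZVP can be put equal to the one at B3LYP-D3(BJ)/def2-SVP, a rule that is off by 0.5 kcal/mol or less eight times out of ten; in 302 of the 314 ranked pairs the lower member stays the same; one reaction energy alone shifts by 2.9 kcal/mol in the median, at least double the 0.2 kcal/mol of a difference; the 0.5 kcal/mol reflects how the differences scatter, not how accurate either level is. This pair: a change of 2.2 kcal/mol in the difference, outside the 0.5 kcal/mol that covers eight pairs in ten; and a ranking is possible at B3LYP-D3(BJ)/def2-SVP (the 1,3-dioxolan-2-yl member lower) but not at B3LYP-D3(BJ)/def2-TZVP.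

How often such an estimate holds was counted on some computed cases of the class; for further cases it may hold less often.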